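The step as drawn is `C/[N:2]=[C:3](\C)[O:6][c:4]1ccccc1F>>C[N:2]([C:3](C)=[O:6])[c:4]1ccccc1F`. The step drawn here, read from left to right, is a Chapman rearrangement.

Start with the groups on the reacting atoms of the left-hand molecule. N2 carries a methyl group and is joined to C3 by a double bond. C3 carries a methyl group of its own and is joined to O6 by a single bond. O6 links C3 to C4, and C4 is a carbon of a benzene ring. One ring carbon next to C4 bears a fluorine, and the ring carbon on the other side of C4 bears a hydrogen. The molecule is an aryl imidate, with a fluorophenyl group on the oxygen. In this structure N2 has no bond to the ring. The path from N2 to C4 runs along three bonds: C3-N2, O6-C3 and C4-O6.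

Between the two structures, one bond forms and one breaks. C4-N2 forms, a new bond between the ring and the nitrogen. C4-O6 breaks, so the ring is lost from the oxygen. O6-C3 rises to a double bond, and C3-N2 drops to a single bond. The fluorine and the two methyl groups stay on the atoms that carry them in the reactant.

The product is a tertiary amide. N2 now bears three carbons: its methyl group, C3 and the ring carbon C4. C3 now bears a carbonyl oxygen, O6, beside its methyl group and N2.

Gas phase, electronic energies, barriers from the reactant at its lowest located minimum; the geometries come from B3LYP-D3(BJ)/def2-SVP. Between B3LYP-D3(BJ)/def2-SVP and ωB97M-V/def2-TZVP this step's barrier moves by +0.5 kcal/mol: from 40.7 kcal/mol to 41.2 kcal/mol. That move has a median of +0.3 kcal/mol in its class (102 steps computed alike) and runs from -0.8 kcal/mol to +1.2 kcal/mol in eight of ten: this step lies inside that span. Between B3LYP-D3(BJ)/def2-SVP and ωB97M-V/def2-TZVP the class's median move is small, +0.3 kcal/mol: on a next step of this class computed alike it is the allowance that counts: 1.1 kcal/mol around the barrier at B3LYP-D3(BJ)/def2-SVP with the median added, as in eight of ten or more of these steps. Tried on this step: 41.0 kcal/mol expected, 41.2 kcal/mol found at ωB97M-V/def2-TZVP: off by 0.2 kcal/mol, inside the allowance.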